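`C[c:7]1[n:2][n:1][cH:6][n:3][n:5]1.CC[C:8]#[C:11]C>>CC[C:8]1=[C:11](C)[C@@:7]2(C)[N:2]=[N:1][C@@H:6]1[N:3]=[N:5]2`

`C[c:7]1[n:2][n:1][cH:6][n:3][n:5]1.COC[C:8]#[C:11]C>>COC[C:8]1=[C:11](C)[C@@:7]2(C)[N:2]=[N:1][C@@H:6]1[N:3]=[N:5]2`

The pair shown is made of two reactions of a single class: each time, from left to right as drawn, a Diels-Alder reaction of an azine with an alkyne.

A single change separates the two reactions: the ethyl member carries an ethyl group on C8, and the methoxymethyl member carries a methoxymethyl group there, with an oxygen atom between the methylene on C8 and the terminal methyl. On the left-hand side of each reaction stand two molecules. One is the same in both: a six-membered ring of C7, N2, N1, C6, N3 and N5, with a methyl group on C7 and a hydrogen on C6. The other is an alkyne with the triple bond C11-C8 and a methyl group on C11. On the right-hand side stands one molecule, a bicycle with bridgeheads C7 and C6, linked by three two-atom bridges: N2-N1, N5-N3 and C11-C8. Two bonds form, C7-C11 and C6-C8. The triple bond C11-C8 is gone, and a double bond stands in its place. C7-N5, C7-N2, N3-C6 and N1-C6 each drop to a single bond, while N5-N3 and N2-N1 each rise to a double bond. On both sides the changed group sits directly on C8, an atom whose bonds change; on the right-hand side C8 is bonded to the bridgehead C6. The oxygen of the methoxymethyl group lies two bonds from C8.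

What is compared throughout is the reaction energy at B3LYP-D3(BJ)/def2-SVP in the gas phase; reactants and products keep the structures optimised at B3LYP-D3(BJ)/def2-SVP, where their harmonic frequencies are computed as well; both reaction energies are defined alike: the difference between the separate, relaxed molecules of the two sides, with the left-hand side subtracted; reaction energies are ranked with their signs, the more negative being the lower, and not ranked at 1.0 kcal/mol or less apart; each free energy is that of ideal gases at 1 atm and 298.15 K; two molecules end as one in both reactions: translation and rotation are given up for vibration, a loss of entropy that the free energy counts and the electronic energy does not.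

The ethyl member has a reaction energy of -37.5 kcal/mol in electronic energy, the methoxymethyl member one of -40.2 kcal/mol; the difference comes to 2.7 kcal/mol, and the lower value belongs to the methoxymethyl member.

The ethyl member's reaction energy in free energy amounts to -17.9 kcal/mol, the methoxymethyl member's to -20.1 kcal/mol, so that the methoxymethyl member lies 2.2 kcal/mol lower.

The difference, the methoxymethyl member's reaction energy less the ethyl member's, is itself a reaction energy: that of a formal exchange, the methoxymethyl member's reaction run forwards and the ethyl member's run backwards.

On going from electronic energy to free energy the reaction energy of the ethyl member shifts by +19.6 kcal/mol, the one of the methoxymethyl member by +20.1 kcal/mol; the difference between the two changes by 0.5 kcal/mol, from -2.7 kcal/mol to -2.2 kcal/mol.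

For this class the count runs over 100 pairs, which draw on 84 reactions: a reaction energy shifts by 16.9 kcal/mol in the median, a difference by 1.0 kcal/mol (sizes only); eight in ten differences change by 1.6 kcal/mol at most; of 82 pairs with a lower member in electronic energy, that member is still the lower in free energy in 77, the other one in none, and the call is too close in 5; this pair is one of the pairs counted for the class.

Looking ahead to the next pair of this class, take the difference in free energy to be its value in electronic energy: within 1.6 kcal/mol of that value eight times out of ten; of the 82 ranked pairs the ranking survives in 77; single reaction energies are shifted at least twice as much, 16.9 kcal/mol against 1.0 kcal/mol in the median; whether the harmonic treatment is right in itself, these counts do not say.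

This pair's own difference changes by 0.5 kcal/mol between the two settings, within the rule's 1.6 kcal/mol; and the methoxymethyl member keeps the lower reaction energy from electronic energy to free energy.

How often such an estimate holds was counted on some computed cases of the class; for further cases it may hold less often.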